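As drawn, `CC[C:6]#[N+:5][CH2-:1].CC[CH:4]=[C:3](C)C>>CC[C:6]1=[N:5][CH2:1][C:3](C)(C)[C@H:4]1CC` places an ethyl group on C6, the carbon next to N5, while C1, on the other side of N5, bears two hydrogens and the formal negative charge. N5 carries the formal positive charge. In the second partner, C3 bears two methyl groups, and C4 bears an ethyl group and one hydrogen. Two bonds must form, C6-C4 and C1-C3, and C4-C3 drops to a single bond. The product `CC[C:6]1=[N:5][CH2:1][C:3](C)(C)[C@H:4]1CC` holds a five-membered ring with one carbon-nitrogen double bond, and C4 becomes a stereocentre.

As drawn, from left to right, this step is a 1,3-dipolar cycloaddition of a nitrile ylide to an alkene.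

The forecaster reasoned that the ylide was a high-energy and very nucleophilic dipole with a small orbital gap to the alkene, and that its intrinsic barrier should be low. Two features were expected to raise that barrier. The alkene would offer no electron-withdrawing group to lower its empty orbital, and its alkyl groups would work against a nucleophilic dipole. The forecaster expected a further cost from the substituents at both forming bonds, with C1 approaching the dimethyl carbon C3 and C6 approaching C4. The forecaster reasoned that two pi bonds would be traded for two carbon-carbon sigma bonds and a stable carbon-nitrogen double bond. It expected a strongly negative reaction energy. It thought the loss of the trisubstituted alkene's stabilisation and the new quaternary carbon should trim this.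

How high is the climb to the saddle point? Energies are given in electronic energy at ωB97M-V/def2-TZVP//B3LYP-D3(BJ)/def2-SVP in the gas phase and a barrier is counted from the separated molecules, unless something else is named. The calculation places the saddle point at a 10.3 kcal/mol barrier above the separated molecules, in electronic energy at ωB97M-V/def2-TZVP//B3LYP-D3(BJ)/def2-SVP in the gas phase. On the height of the climb, the blind forecast of 13.0 kcal/mol for the barrier in electronic energy above the separated molecules at ωB97M-V/def2-TZVP//B3LYP-D3(BJ)/def2-SVP in the gas phase came out 2.7 kcal/mol too high.

Zero-point energy enters next and gives an 11.3 kcal/mol barrier above the separated molecules, in electronic energy with zero-point energy at ωB97M-V/def2-TZVP//B3LYP-D3(BJ)/def2-SVP in the gas phase. Enthalpy gives a 10.8 kcal/mol barrier above the separated molecules, in enthalpy at ωB97M-V/def2-TZVP//B3LYP-D3(BJ)/def2-SVP in the gas phase. The step to free energy brings a 24.2 kcal/mol barrier above the separated molecules, in free energy (harmonic, 1 atm) at ωB97M-V/def2-TZVP//B3LYP-D3(BJ)/def2-SVP in the gas phase. Treating the low modes after Grimme leads to a 24.7 kcal/mol barrier above the separated molecules, in free energy (low modes after Grimme, 1 atm) at ωB97M-V/def2-TZVP//B3LYP-D3(BJ)/def2-SVP in the gas phase. The standard state of a free energy for dissolved species is a reference concentration of unit molarity assigned to every species, and it replaces a reference pressure. With that reference, the harmonic treatment gives a 22.3 kcal/mol barrier above the separated molecules, in free energy (harmonic, 1 M) at ωB97M-V/def2-TZVP//B3LYP-D3(BJ)/def2-SVP in the gas phase. The low-mode treatment then gives a 22.8 kcal/mol barrier above the separated molecules, in free energy (low modes after Grimme, 1 M) at ωB97M-V/def2-TZVP//B3LYP-D3(BJ)/def2-SVP in the gas phase.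

The geometries now stay fixed while the method changes. Taken level after level on the same structures (the saddle point and the minima on both sides, from B3LYP-D3(BJ)/def2-SVP), the barrier in electronic energy above the separated molecules in the gas phase reads 7.2 kcal/mol at B3LYP-D3(BJ)/def2-SVP, 5.9 kcal/mol at B3LYP-D3(BJ)/6-31G(d), 9.2 kcal/mol at M06-2X/6-311+G(d,p), 9.4 kcal/mol at ωB97X-D/def2-SVP and 10.3 kcal/mol at ωB97M-V/def2-TZVP. In electronic energy in the gas phase, the change from B3LYP-D3(BJ)/def2-SVP to B3LYP-D3(BJ)/6-31G(d)//B3LYP-D3(BJ)/def2-SVP lowers the barrier, counted from the separated molecules, by 1.3 kcal/mol. In electronic energy in the gas phase, the change from B3LYP-D3(BJ)/def2-SVP to M06-2X/6-311+G(d,p)//B3LYP-D3(BJ)/def2-SVP raises the barrier, counted from the separated molecules, by 2.0 kcal/mol. In electronic energy in the gas phase, the change from B3LYP-D3(BJ)/def2-SVP to ωB97X-D/def2-SVP//B3LYP-D3(BJ)/def2-SVP raises the barrier, counted from the separated molecules, by 2.2 kcal/mol.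

The step has a reaction energy that comes to -70.1 kcal/mol between the minima at the two ends of the path, in electronic energy at ωB97M-V/def2-TZVP//B3LYP-D3(BJ)/def2-SVP in the gas phase. The calculation gives a reaction energy that comes to -61.3 kcal/mol between the minima at the two ends of the path, in electronic energy at B3LYP-D3(BJ)/def2-SVP in the gas phase. Another count gives a reaction energy that comes to -76.3 kcal/mol between the separate, relaxed molecules of the two sides, in electronic energy at ωB97M-V/def2-TZVP//B3LYP-D3(BJ)/def2-SVP in the gas phase. The blind forecast of -52.0 kcal/mol for the reaction energy in electronic energy between the separate, relaxed molecules of the two sides at ωB97M-V/def2-TZVP//B3LYP-D3(BJ)/def2-SVP in the gas phase came out 24.3 kcal/mol too high.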